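`C[C:7]1=[CH:8][C:6](=O)[C@@H:9]1CC#N`

Start with the groups in the drawing: C7 carries a methyl group, C9 a hydrogen and a cyanomethyl group, C8 a hydrogen, and C6 the carbonyl oxygen: `C[C:7]1=[CH:8][C:6](=O)[C@@H:9]1CC#N>>C/[C:7]([CH:8]=[C:6]=O)=[CH:9]\CC#N`. As drawn, from left to right, this step is an electrocyclic ring opening of a cyclobutenone to a vinylketene. The reactant is a four-membered carbocycle of C6, C7, C8 and C9, with a double bond between C7 and C8, and C9 is a stereocentre. The product is an open chain, with the ketene unit of C8, C6 and the oxygen attached to C7. C6-C9 breaks. C6-C8 rises to a double bond and C7-C9 rises to a double bond, while C8-C7 drops to a single bond. C6 becomes the ketene carbon, bonded to C8 and the oxygen. C9 becomes an alkene carbon, with the methyl and cyanomethyl groups drawn cis across C7-C9.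

The structures are the gas-phase ones throughout, and a solvent model is laid on them in single-point calculations; every barrier here is an electronic energy at B3LYP-D3(BJ)/def2-SVP; a barrier is counted from the reactant at its lowest located minimum. The barrier of this step is 25.8 kcal/mol in the gas phase, 27.2 kcal/mol in a conductor-like polarizable continuum model of acetonitrile, a shift of +1.4 kcal/mol with the change of medium. Looking at all 919 counted steps of this class, eight of ten shifts lie from +0.4 kcal/mol to +2.1 kcal/mol, around a median of +1.4 kcal/mol; this step is one of the counted; it lies within that span. If a further step of this class is in question, add 1.4 kcal/mol to the value in the gas phase, and the result estimates that step's barrier in the conductor-like model of acetonitrile, in most cases within 1.0 kcal/mol (so far does the span reach from its median); such a margin leaves the continuum model's own error aside; the margin of this class is larger than half of its median shift (1.0 kcal/mol against 1.4 kcal/mol): in eight of ten counted steps the barrier shifts the same way, by +0.4 kcal/mol at one end and +2.1 kcal/mol at the other. Put to this step, the rule gives 25.8 kcal/mol plus 1.4 kcal/mol, or 27.2 kcal/mol: to the tenth the barrier computed in the conductor-like model of acetonitrile; had nothing been added, 1.4 kcal/mol would lie between the two.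

How often such an estimate holds was counted on some computed cases of the class; for further cases it may hold less often.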